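`CC(C)C/[C:9](=[CH:2]/[O:1][C:4](C)=O)[C:8](C)=[O:7]>>CC(C)C/[C:9]([CH:2]=[O:1])=[C:8](\C)[O:7][C:4](C)=O`

`C[Si](C)(C)O/[C:9](=[CH:2]/[O:1][C:4](C)=O)[C:8](C)=[O:7]>>C[Si](C)(C)O/[C:9]([CH:2]=[O:1])=[C:8](\C)[O:7][C:4](C)=O`

As drawn, from left to right, either reaction is a 1,5-shift of an acyl group between the two oxygens of an enol ester of a 1,3-dicarbonyl compound.

The single change between the two structures is the group on C9: the isobutyl member carries an isobutyl group there, joined through its methylene carbon, and the trimethylsiloxy member carries a trimethylsiloxy group, joined through its oxygen. The rest of the drawing is shared. Each reactant has a carbon-carbon double bond between C9 and C2. C2 bears one hydrogen and O1, and O1 carries an acetyl group through its carbonyl carbon C4. C9 also bears C8, the carbonyl carbon of a methyl ketone, whose oxygen is O7. The atoms O1, C2, C9, C8 and O7 make up a chain. In both members O7-C4 forms and O1-C4 breaks, and the acetyl group ends up on O7. Along the chain, C9-C2 drops to a single bond, C2-O1 rises to a double bond, C8-C9 rises to a double bond and O7-C8 drops to a single bond. The varied group sits on C9, the middle atom of this chain: C9 keeps its three neighbours, two of its bonds change order, and it stands two bonds from O1 and from O7. Each product is again an enol ester: C8 bears the methyl group and O7 with its acetyl group, and C9 bears the varied group and the aldehyde carbon C2, with O1 as the aldehyde oxygen.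

Gaps of 1.0 kcal/mol or less are left uncalled; the two barriers have the same kind of zero: the reactant at its lowest located minimum; no structure is optimised anew in the solvent model: the geometries are the gas-phase ones; every barrier below is an electronic energy at B3LYP-D3(BJ)/def2-SVP.

In the gas phase the calculation gives 16.6 kcal/mol for the isobutyl member and 18.6 kcal/mol for the trimethylsiloxy member; the isobutyl member's is the lower by 2.0 kcal/mol.

In a conductor-like polarizable continuum model of acetonitrile, the isobutyl member has a barrier of 17.1 kcal/mol and the trimethylsiloxy member one of 18.3 kcal/mol; the isobutyl member's is the lower by 1.2 kcal/mol.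

The barriers move by +0.5 kcal/mol for the isobutyl member and by -0.3 kcal/mol for the trimethylsiloxy member between the gas phase and the conductor-like model of acetonitrile; the gap between the two, counted as the trimethylsiloxy member's barrier less the isobutyl member's, changes from +2.0 kcal/mol to +1.2 kcal/mol, by 0.8 kcal/mol.

Over 311 counted pairs, made of 235 reactions of this class, a gap moves by 0.3 kcal/mol in the median where a barrier moves by 0.5 kcal/mol (sizes alone), and by 0.8 kcal/mol or less in eight pairs of ten; counted over the 175 pairs whose gap is called in the gas phase: the same order in the conductor-like model of acetonitrile in 149, the other order in none, too close to call in 26; the count takes in this pair too.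

When a further pair of the class is taken up, the gap in the conductor-like model of acetonitrile is estimated as the gap in the gas phase, plus or minus 0.8 kcal/mol in eight cases of ten; against a gap's 0.3 kcal/mol, a barrier's own median move is 0.5 kcal/mol: more, but not twice as much; none of these numbers says how accurate the continuum model is.

Here the gap moves by 0.8 kcal/mol, which is within the allowance of 0.8 kcal/mol; and the order stands: the lower barrier is the isobutyl member's in the gas phase and in the conductor-like model of acetonitrile.

How often such an estimate holds was counted on some computed cases of the class; for further cases it may hold less often.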